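`Clc1ccc(/[CH:5]=[S+:8]/[O-:6])cc1.C1CC1[C:3]#[CH:9]`

Which of the two alkyne carbons ends up bonded to C5, the carbon that carries the chlorophenyl ring in `Clc1ccc(/[CH:5]=[S+:8]/[O-:6])cc1`? A careful answer begins by reading the drawings and claiming nothing beyond them. In this molecule S8 stands in the middle of a three-atom chain, joined to C5 on one side and to O6 on the other, and the two ends of the chain are C5 and O6. The partner is `C1CC1[C:3]#[CH:9]`, where C3 bears the cyclopropyl group and C9 bears a hydrogen. Each end of the chain has to find one end of the triple bond, and there are two ways of pairing them.

One pairing is the substituted carbon at carbon path: `Clc1ccc(/[CH:5]=[S+:8]/[O-:6])cc1.C1CC1[C:3]#[CH:9]>>Clc1ccc([C@@H:5]2[S:8][O:6][CH:9]=[C:3]2C2CC2)cc1`. Here C5-C3 forms and O6-C9 forms. The other pairing is the substituted carbon at oxygen path: `Clc1ccc(/[CH:5]=[S+:8]/[O-:6])cc1.C1CC1[C:3]#[CH:9]>>Clc1ccc([C@H:5]2[S:8][O:6][C:3](C3CC3)=[CH:9]2)cc1`. Here C5-C9 forms and O6-C3 forms. Each product has a five-membered ring of C5, S8, O6, C3 and C9. In each, C5-S8 drops to a single bond, and C3-C9 drops to a double bond. The cyclopropyl carbon therefore lands next to C5 in one product and next to O6 in the other.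

The drawings name the bonds and stop there. What else has to be known? How long are the forming bonds at each transition state, how far have they come, are they evenly matched, and what barrier does each path have?

Take the substituted carbon at carbon path. The reacting atoms form a ring of five atoms at its transition state, and the optimised structure has lengths of 2.27 Å for C5-C3 and 2.07 Å for O6-C9 at the transition state of the substituted carbon at carbon path. Those two lengths belong to different pairs of atoms, one carbon with carbon and one oxygen with carbon. A sceptic wants a measure that can be set side by side. By bond order is meant the Wiberg bond order in the IAO basis, at B3LYP-D3(BJ)/def2-SVP. On that measure, the two forming bonds have made 31% of their change in bond order on average at the transition state of the substituted carbon at carbon path. Does one of the two bonds stand out? In the calculation, C5-C3 and O6-C9 are about equally far along at the transition state of the substituted carbon at carbon path.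

Now the substituted carbon at oxygen path. Its reacting atoms also form a ring of five atoms at the transition state, and the computed structure has lengths of 2.13 Å for C5-C9 and 2.25 Å for O6-C3 at the transition state of the substituted carbon at oxygen path. For this saddle point, the two forming bonds have made 30% of their change in bond order on average.

Geometry alone leaves the main question open: what are the barriers? Unless something else is named, an energy here is an electronic energy at ωB97M-V/def2-TZVP on geometries from B3LYP-D3(BJ)/def2-SVP in the gas phase, and a barrier is counted from the separated molecules. From the substituted carbon at carbon path to the substituted carbon at oxygen path the barrier in electronic energy above the separated molecules at ωB97M-V/def2-TZVP//B3LYP-D3(BJ)/def2-SVP in the gas phase goes down by 1.6 kcal/mol, from 20.0 kcal/mol to 18.4 kcal/mol. For the verdict, the substituted carbon at oxygen path is favoured over the substituted carbon at carbon path, of the paths computed.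

Where, then, do the two transition states differ, and where do they differ in nothing that can be told apart? Take the mean progress of the forming bonds: the mean share of their change in bond order that the two forming bonds have made at the transition state of the substituted carbon at carbon path, 31%, and that at the transition state of the substituted carbon at oxygen path, 30%, are about the same. Take their balance: the synchronicity at the transition state of the substituted carbon at carbon path, 0.99, is larger than that at the transition state of the substituted carbon at oxygen path, 0.77. And where on the path do these saddle points stand? Here the transition state is early in both paths.

Next come the products, each with its five-membered ring. For the two sides of each reaction, the reaction energy in electronic energy between the separate, relaxed molecules of the two sides at ωB97M-V/def2-TZVP//B3LYP-D3(BJ)/def2-SVP in the gas phase on the substituted carbon at carbon path, -51.6 kcal/mol, is higher than that on the substituted carbon at oxygen path, -53.6 kcal/mol.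

One check remains: how do the two barriers stand at the level that supplied the geometries? There, the barrier in electronic energy above the separated molecules at B3LYP-D3(BJ)/def2-SVP in the gas phase on the substituted carbon at carbon path, 10.1 kcal/mol, and that on the substituted carbon at oxygen path, 9.7 kcal/mol, are about the same.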